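Two groups mark the ends of the nitrile imine `C[N-:6][N+:7]#[C:9]C(F)(F)F`: a methyl group sits on N6, which bears the formal negative charge, and a trifluoromethyl group sits on C9, which is triply bonded to N7, the atom with the formal positive charge. N7 carries no substituent and stands between N6 and C9. In the alkene `CC(C)C[CH:2]=[CH2:5]` the double bond joins C2 and C5. C2 bears one hydrogen and a branched alkyl chain, a methylene group linked to a carbon with two methyl groups, and C5 is a bare methylene end. The step as drawn is `C[N-:6][N+:7]#[C:9]C(F)(F)F.CC(C)C[CH:2]=[CH2:5]>>CC(C)C[C@@H:2]1[C:9](C(F)(F)F)=[N:7][N:6](C)[CH2:5]1`. As drawn, from left to right, this step is a 1,3-dipolar cycloaddition of a nitrile imine to an alkene. On the right of the drawing, C9 is bonded to C2 and N6 is bonded to C5, so the two bonds that form are C9-C2 and N6-C5. C2-C5 drops to a single bond. C9-N7 is drawn triple on the left and double on the right. The product as drawn holds a five-membered ring of C2, C9, N7, N6 and C5, with the trifluoromethyl group still on C9, the methyl group on N6 and the chain on C2, which is drawn as a stereocentre.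

For the path that leads to this ring, here the level is B3LYP-D3(BJ)/def2-SVP in the gas phase, energies are told in electronic energy and a barrier is measured from the complex of the two partners, save where something else is named. Throughout, by bond order is meant the Wiberg bond order in the IAO basis. The atoms to watch are C9 and C2 on the one side and N6 and C5 on the other. The point at 3% of the stretch of the path in which the bonds change has an electronic energy at B3LYP-D3(BJ)/def2-SVP in the gas phase of 4.4 kcal/mol above the complex of the two partners, with 2.70 Å for C9-C2 (bond order 0.06), 2.77 Å for N6-C5 (0.05). Where does the transition state lie? The transition state is reached at 36% of the stretch of the path in which the bonds change. How high does it stand? In the calculation, the climb comes out as a barrier of 7.3 kcal/mol in electronic energy above the complex of the two partners at B3LYP-D3(BJ)/def2-SVP in the gas phase, beside a barrier of 9.9 kcal/mol in electronic energy above the complex of the two partners at ωB97M-V/def2-TZVP//B3LYP-D3(BJ)/def2-SVP in the gas phase. How far have the two forming bonds come in bond order at this transition state? At the transition state the two forming bonds stand, on average, at 22% of their change in bond order; under 40% counts as early and over 60% as late, so it is early; the per cent of the stretch measures something else, the place on the way. Along the path the bonds change in one stage. The pairs C9 with C2 and N6 with C5 come up again towards the close of the stretch. The point at 97% of the stretch of the path in which the bonds change has an electronic energy at B3LYP-D3(BJ)/def2-SVP in the gas phase of 42.1 kcal/mol below the complex of the two partners, with 1.63 Å for C9-C2 (bond order 0.94), 1.67 Å for N6-C5 (0.89). At 97% of that stretch the path is not yet at its end: the energy there lies 23.1 kcal/mol above the minimum at the product end of the path. The step has a reaction energy that comes to -65.2 kcal/mol in electronic energy between the minima at the two ends of the path at B3LYP-D3(BJ)/def2-SVP in the gas phase.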